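What barrier does the step `CN/[N:8]=[NH+:4]\[CH2-:2].C[CH:6](C)C>>CN[NH:8][NH:4][CH2:2][C:6](C)(C)C` have in two kinds of calculation, where does it lie among the steps of its class, and what allowance does a next step of the class need? In `[CH2-:2]/[NH+:4]=[N:8]\NC` a methylamino group sits on N8, N8 is double-bonded to N4, N4 bears one hydrogen and a formal positive charge, and N4 is joined to C2, a methylene end with a formal negative charge. In `C[CH:6](C)C`, isobutane, C6 bears three methyl groups and H6. What changes in this step is this: a carbon-carbon bond forms, a hydrogen-nitrogen bond forms, a carbon-hydrogen bond breaks and a nitrogen-nitrogen double bond becomes a single bond; the class of this step holds steps that start from two molecules, taken from a public data set and computed anew, that share one pattern of such changes with it. The class takes in which changing bonds share an atom and leaves out all else in a structure; in size the members go up to 9 non-hydrogen atoms. The isobutane is split across the nitrogen chain: its carbon goes to the methylene end and its hydrogen goes to the nitrogen that carries the methylamino group. The C6-H6 bond breaks, the new bond C6-C2 forms, the new bond N8-H6 forms, and N8-N4 drops to a single bond. In `CN[NH:8][NH:4][CH2:2][C:6](C)(C)C` the formal charges on N4 and C2 are gone, C2 is a methylene group linking N4 to C6, N8 bears the former H6, and C6 bears C2 in the place of H6. At the saddle point the reacting atoms C2, N4, N8, H6 and C6 form a ring of five atoms. The geometries come from B3LYP-D3(BJ)/def2-SVP; the barriers, electronic energies in the gas phase, count from the separated molecules. 54.3 kcal/mol at B3LYP/def2-SVP, 46.4 kcal/mol at B3LYP-D3(BJ)/def2-SVP: this step's barrier moves by -7.9 kcal/mol between the two. The 44 steps of its class computed alike show -5.6 kcal/mol in the median for that change, eight of ten between -6.8 kcal/mol and -4.4 kcal/mol: this step lies under the lower end of that span. For a next step computed alike expect the barrier at B3LYP-D3(BJ)/def2-SVP within 1.2 kcal/mol of its barrier at B3LYP/def2-SVP plus the class's median: in the class itself that held for eight of ten or more of the steps. With nothing added this step's barrier at B3LYP/def2-SVP lies 7.9 kcal/mol from the one at B3LYP-D3(BJ)/def2-SVP; the class's median brings it to 48.7 kcal/mol, which is 2.3 kcal/mol off: outside the allowance. The 44 steps counted include this step.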